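`C[N:5]([CH3:6])[CH2:4][C:9]#[N:1]`

Let us put up what stays the same in both reactions. An amine nitrogen, N5, carries a methyl group whose carbon is C6 and a methylene carbon, C4, which is bonded to the cyano carbon C9, and C9 is triply bonded to N1. One hydrogen, H6, leaves C6 and goes to N1, and the chain is cut at the nitrogen. Read off the drawing: N1-H6 forms, C6-H6 breaks, N5-C4 breaks. The reacting atoms close a ring of six atoms at the transition state. One fragment is an imine; the other, `[CH2:4]=[C:9]=[NH:1]`, is common to both reactions.

Now the one change. The third group on N5 is a methyl group in `C[N:5]([CH3:6])[CH2:4][C:9]#[N:1]` and a hydrogen in `[CH3:6][NH:5][CH2:4][C:9]#[N:1]`. That position sits directly on a reacting atom, the one where N5-C4 breaks, and next to C6. We write the methyl case in full: `C[N:5]([CH3:6])[CH2:4][C:9]#[N:1]>>C[N:5]=[CH2:6].[NH:1]=[C:9]=[CH2:4]`.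

What do we want to know? How high is each barrier? How far has each of the three bonds come at the top? Where does the charge sit on the ring atoms? Where does the step end?

Before any energy goes on the board, the convention: barriers are counted from the minimum at the reactant end of the path; unless something else is named they are given in electronic energy, in the gas phase, at ωB97M-V/def2-TZVP//B3LYP-D3(BJ)/def2-SVP. At this level of theory, from the hydrogen member to the methyl member the barrier goes up by 2.4 kcal/mol, from 69.6 kcal/mol to 72.0 kcal/mol.

Next we look at each transition state, and for that we need one definition: bond orders are Wiberg bond orders in the IAO basis and charges are IAO charges, at B3LYP-D3(BJ)/def2-SVP. As to position along the path, the calculation finds that the transition state is late in both members.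

The group stands on N5. We ask about that atom at the outset, and this level gives that the charge on N5 at the transition state of the methyl member, -0.22 e, is more positive than that at the transition state of the hydrogen member, -0.36 e.

Then we go round the ring, bond by bond and atom by atom. For a whole group of quantities the calculation finds that the two members are about the same in the share of its change in bond order that C6-H6 has made, the share of its change in bond order that N5-C4 has made, the charge on H6, the charge on C6, the charge on C4 and the charge on N1, all at the transition state.

That leaves the bond to the cyano nitrogen, at the other end of the ring from the varied group. For it, this level gives that the share of its change in bond order that N1-H6 has made at the transition state of the methyl member, 62%, is smaller than that at the transition state of the hydrogen member, 71%.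

And where does the step end? By this model, the reaction energy in electronic energy between the minima at the two ends of the path at ωB97M-V/def2-TZVP//B3LYP-D3(BJ)/def2-SVP in the gas phase for the methyl member, 36.3 kcal/mol, is higher than that for the hydrogen member, 33.5 kcal/mol.

Now, what comes with the lower barrier in this pair? We take the bond to N1 to begin with.

In this pair the lower barrier at ωB97M-V/def2-TZVP goes with the larger share of its change in bond order that N1-H6 has made at the transition state.

Now the charge on the substituted nitrogen.

In this pair the lower barrier goes with the more negative charge on N5 at the transition state.

Now the reaction energies.

In this pair the lower barrier goes with the lower reaction energy between the minima at the two ends of the path.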